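The forecaster thought of a base-induced elimination as soon as it saw the anion `[SH-:7]` next to the alkyl bromide `C[CH:1](C)[CH2:6][Br:5]`. The drawn structures leave little else to say about the bookkeeping. S7 picks up H1, so S7-H1 forms. H1 leaves the carbon that carries the two methyl groups, so H1-C1 breaks. Bromide departs from the neighbouring methylene carbon, so C6-Br5 breaks. What is left behind is the alkene `C=C(C)C`, together with `S` and `[Br-]`. The path looked at here is the anti one.

The forecaster reasoned that the sulfur anion is a soft and rather weak base. Such a base should pull the hydrogen only partly away from carbon, and the forecaster thought that this would shift the weight of the event toward loss of bromide. It reasoned that the two methyl groups on C1 would steady any positive charge building there as the bond to bromine lengthens, but this was a mistake, since such charge builds on C6, the carbon that bears the bromine. The forecaster judged bromide to be a good leaving group as well. From these points it expected a clearly stretched bond to bromine at the top of the climb. The bond from carbon to the hydrogen was expected to be lengthened to a smaller degree, with the hydrogen still expected to sit closer to carbon than to sulfur.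

For the height of the climb the forecaster argued in two directions. A weak base should make removal of the hydrogen costly. The good leaving group and the substituted carbon next door should give some of that cost back, in the forecaster's view. As for where on the way from starting materials to products the top would lie, the forecaster guessed central.

Now to the computed structures. To fix the names, partner A is `[SH-:7]`, which bears S7, and partner B is `C[CH:1](C)[CH2:6][Br:5]`, which bears C1, H1, Br5 and C6. In the complex that starts the path, the calculation has H1-C1 measuring 1.11 Å at the reactant end of the path and C6-Br5 measuring 2.01 Å. At the saddle point the hydrogen is in flight, with S7-H1 measuring 1.86 Å at the transition state. The optimised structure there shows H1-C1 measuring 1.28 Å. On this distance, the forecast of 1.35 Å for H1-C1 was 0.07 Å too long, which counts as a hit. The bond to the leaving group comes next, and the same structure has C6-Br5 measuring 2.65 Å. The forecast of 2.40 Å for C6-Br5 was 0.25 Å too short.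

Lengths are one way to read a saddle point, and bond orders are another. A word on definitions is needed here: bond orders are Wiberg bond orders in the IAO basis and charges are IAO charges, at B3LYP-D3(BJ)/ma-def2-SVP (with p functions on hydrogen). By that count, S7-H1 has covered 33% of the way to its product bond order at the transition state, and H1-C1 has covered 42% of the way to its product bond order. For the bond to bromine, C6-Br5 has covered 65% of the way to its product bond order. The carbon-carbon link between the two reacting carbons is changing too, and the calculation finds a C1-C6 bond order of 1.35. Averaged over the event, the three forming and breaking bonds have made 47% of their change in bond order on average. Regarding the position of the saddle point, the blind forecast that the transition state would be central holds: this is a central transition state.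

The charge on the leaving group can be followed in the same way. The starting complex has Br5 with a charge of -0.17 e at the reactant end of the path, and the saddle point has Br5 with a charge of -0.73 e at the transition state. Sulfur goes the other way, from S7 with a charge of -1.05 e at the reactant end of the path to S7 with a charge of -0.73 e at the transition state.

What remains is the energy. The convention comes before any value: unless something else is named, an energy here is an electronic energy at ωB97M-V/def2-TZVP on geometries from B3LYP-D3(BJ)/ma-def2-SVP (with p functions on hydrogen) in a conductor-like polarizable continuum model of acetonitrile, and a barrier is counted from the complex of the two partners; the geometries were optimised in that medium too. The overall step ends with a reaction energy in electronic energy between the minima at the two ends of the path at ωB97M-V/def2-TZVP//B3LYP-D3(BJ)/ma-def2-SVP (with p functions on hydrogen) in a conductor-like polarizable continuum model of acetonitrile that comes to -13.0 kcal/mol. The functionals spread out on the height of the climb. One of them yields a 15.2 kcal/mol barrier in electronic energy above the complex of the two partners at B3LYP-D3(BJ)/def2-TZVP//B3LYP-D3(BJ)/ma-def2-SVP (with p functions on hydrogen) in a conductor-like polarizable continuum model of acetonitrile. Another yields a 21.7 kcal/mol barrier in electronic energy above the complex of the two partners at M06-2X/def2-TZVP//B3LYP-D3(BJ)/ma-def2-SVP (with p functions on hydrogen) in a conductor-like polarizable continuum model of acetonitrile. The reference method of this text arrives at a 23.0 kcal/mol barrier in electronic energy above the complex of the two partners at ωB97M-V/def2-TZVP//B3LYP-D3(BJ)/ma-def2-SVP (with p functions on hydrogen) in a conductor-like polarizable continuum model of acetonitrile. For this quantity, the blind forecast of 21.0 kcal/mol for the barrier in electronic energy above the complex of the two partners at ωB97M-V/def2-TZVP//B3LYP-D3(BJ)/ma-def2-SVP (with p functions on hydrogen) in a conductor-like polarizable continuum model of acetonitrile was 2.0 kcal/mol too low, which counts as a hit.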